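The question: how high is the barrier for the loss of dinitrogen from `[CH:8]1=[CH:1][C@@H:9](c2ccccn2)[N:7]=[N:6][CH2:2]1`, and what does the transition state look like?

The forecaster saw the structures, the bonds that change, the level and the medium. It saw no length, no bond order, no charge and no energy from the calculation. The drawn ring has six members: C9, C1, C8, C2, N6 and N7. C9 carries the pyridyl group, C2 is a methylene carbon, C1-C8 is the carbon-carbon double bond and N6-N7 is the nitrogen-nitrogen double bond. Both C9-N7 and C2-N6 break, and the two nitrogen atoms leave as dinitrogen, so N6-N7 ends as a triple bond. C9-C1 rises to a double bond and so does C8-C2, while C1-C8 drops to a single bond, which leaves the diene `C=C/C=C\c1ccccn1`.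

The forecaster reasoned that the loss of so stable a diatomic and the gain of a conjugated diene should make the step strongly exothermic. It reasoned that the transition state of such a step should lie early. The forecaster argued that the pyridyl group on C9 could delocalize the developing pi character as C9-N7 loosened, so that bond should be the longer of the two. The forecaster reasoned that C2 with its two hydrogens would offer no such help, and that C2-N6 would stay the shorter one. The forecaster judged that both bonds would still be stretched past a normal single-bond length. For the barrier, the forecaster argued that the large driving force should make the extrusion easy, and that the pyridyl group should lower the cost of uneven bond breaking. The forecaster concluded with one figure for the barrier and one for each of the two lengths.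

In the calculation, the path runs in one stage. On the pyridyl side, the optimised reactant ring has C9-N7 measuring 1.52 Å at the reactant end of the path. Next comes C9-N7 measuring 2.00 Å at the transition state. The forecast of 2.20 Å for C9-N7 was 0.20 Å too long.

Across the ring, the methylene carbon starts from C2-N6 measuring 1.49 Å at the reactant end of the path. The saddle-point structure shows C2-N6 measuring 1.67 Å at the transition state. The forecast of 2.05 Å for C2-N6 was 0.38 Å too long.

The next question is how far each bond has changed on the way to that structure. For this question, by bond order is meant the Wiberg bond order in the IAO basis, by charge the IAO charge, at B3LYP-D3(BJ)/def2-SVP. The two breaking bonds stand at a bond order of 0.48 for C9-N7 at the transition state and a bond order of 0.71 for C2-N6. The carbon frame of the future diene shows a bond order of 1.24 for C9-C1 and a bond order of 1.18 for C8-C2. The old ring double bond shows a bond order of 1.65 for C1-C8, and the nitrogen pair shows a bond order of 2.34 for N6-N7.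

The charges on the departing pair belong to the same account. The reactant ring has N6 with a charge of -0.08 e at the reactant end of the path and N7 with a charge of -0.11 e. The saddle point has N6 with a charge of -0.03 e at the transition state and N7 with a charge of -0.07 e.

Back to the two bonds that break. C9-N7 stands at 48% of its change in bond order, and C2-N6 stands at 27% of its change in bond order. The two breaking bonds have made 37% of their change in bond order on average. On the question of where the saddle point lies along the path, the blind forecast that the transition state would be early holds: the transition state is early.

That leaves the energies. Barriers are counted from the reactant at its lowest located minimum; unless something else is named they are given in electronic energy with zero-point energy, in the gas phase, at PBE0-D3(BJ)/def2-TZVP//B3LYP-D3(BJ)/def2-SVP. The overall step comes with a reaction energy of -34.9 kcal/mol in electronic energy with zero-point energy between the separate, relaxed molecules of the two sides at PBE0-D3(BJ)/def2-TZVP//B3LYP-D3(BJ)/def2-SVP in the gas phase. The climb to the saddle point comes out as a barrier in electronic energy with zero-point energy above the reactant at its lowest located minimum at PBE0-D3(BJ)/def2-TZVP//B3LYP-D3(BJ)/def2-SVP in the gas phase that comes to 11.7 kcal/mol. The blind forecast of 25.0 kcal/mol for the barrier in electronic energy with zero-point energy above the reactant at its lowest located minimum at PBE0-D3(BJ)/def2-TZVP//B3LYP-D3(BJ)/def2-SVP in the gas phase was 13.3 kcal/mol too high. On the same geometries the more reliable ωB97M-V/def2-TZVP gives this step a reaction energy of -41.0 kcal/mol with zero-point energy.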